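Bonds to make in `CC(C)(C)[N+:6](=[CH2:2])[O-:5].c1coc([C:7]#[CH:3])n1>>CC(C)(C)[N:6]1[CH2:2][CH:3]=[C:7](c2ncco2)[O:5]1`: C2-C3 and O5-C7. Two bonds form, and the drawing breaks none outright. C2-N6 drops to a single bond, and C3-C7 goes from a triple bond to a double bond. The step drawn here, read from left to right, is a 1,3-dipolar cycloaddition of a nitrone to an alkyne.

Reading the partners: on the left, N6 carries the tert-butyl group, the methylene end C2 and O5, with a formal plus charge on N6 and a formal minus charge on O5. On the right, C3 is the terminal alkyne carbon with its hydrogen, and C7 carries a five-membered ring holding one oxygen and one nitrogen. In the product, O5 sits on C7, the carbon bearing that ring, and C2 sits on C3. N6, C2, C3, C7 and O5 make up a new ring of five atoms.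

What I want pinned down here is what "the barrier" of this one saddle point actually is. How high does it stand over the two separated molecules? What happens to that number when the kind of energy changes? How far does it move with the level on the same geometries? And what does a solvent continuum do to it?

Convention first: what follows is electronic energy at ωB97M-V/def2-TZVP on geometries from B3LYP-D3(BJ)/def2-SVP in the gas phase, with each barrier counted from the separated molecules, wherever nothing else is named. For this saddle point the calculation finds a barrier that comes to 11.1 kcal/mol above the separated molecules, in electronic energy at ωB97M-V/def2-TZVP//B3LYP-D3(BJ)/def2-SVP in the gas phase.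

Now the kinds of energy, one at a time, starting from that bare electronic value. Zero-point energy is the first stop, with a barrier that comes to 12.0 kcal/mol above the separated molecules, in electronic energy with zero-point energy at ωB97M-V/def2-TZVP//B3LYP-D3(BJ)/def2-SVP in the gas phase. Enthalpy is the next stop, with a barrier that comes to 11.7 kcal/mol above the separated molecules, in enthalpy at ωB97M-V/def2-TZVP//B3LYP-D3(BJ)/def2-SVP in the gas phase. The free energy of activation is the difference in Gibbs free energy between the transition state and the separated reactants in their standard state. The harmonic treatment gives a barrier that comes to 24.1 kcal/mol above the separated molecules, in free energy (harmonic, 1 atm) at ωB97M-V/def2-TZVP//B3LYP-D3(BJ)/def2-SVP in the gas phase. Changing the treatment of the low modes gives a barrier that comes to 25.3 kcal/mol above the separated molecules, in free energy (low modes after Grimme, 1 atm) at ωB97M-V/def2-TZVP//B3LYP-D3(BJ)/def2-SVP in the gas phase. Moving to the other standard state, the harmonic treatment gives a barrier that comes to 22.2 kcal/mol above the separated molecules, in free energy (harmonic, 1 M) at ωB97M-V/def2-TZVP//B3LYP-D3(BJ)/def2-SVP in the gas phase. The low-mode treatment on that same state gives a barrier that comes to 23.4 kcal/mol above the separated molecules, in free energy (low modes after Grimme, 1 M) at ωB97M-V/def2-TZVP//B3LYP-D3(BJ)/def2-SVP in the gas phase.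

Next, the level of theory, with the geometries left alone. On the geometries optimised at B3LYP-D3(BJ)/def2-SVP, the saddle point's and those of the minima on both sides, the barrier in electronic energy above the separated molecules in the gas phase comes to 4.7 kcal/mol at B3LYP-D3(BJ)/def2-SVP, 3.3 kcal/mol at PBE0-D3(BJ)/def2-SVP, 7.3 kcal/mol at PBE0-D3(BJ)/def2-TZVP, 7.5 kcal/mol at ωB97X-D/def2-SVP and 11.1 kcal/mol at ωB97M-V/def2-TZVP. Against the geometry's own level, going from B3LYP-D3(BJ)/def2-SVP to PBE0-D3(BJ)/def2-SVP//B3LYP-D3(BJ)/def2-SVP, in electronic energy in the gas phase, lowers the barrier, counted from the separated molecules, by 1.4 kcal/mol. In the second comparison, going from B3LYP-D3(BJ)/def2-SVP to PBE0-D3(BJ)/def2-TZVP//B3LYP-D3(BJ)/def2-SVP, in electronic energy in the gas phase, raises the barrier, counted from the separated molecules, by 2.6 kcal/mol. In the third, going from B3LYP-D3(BJ)/def2-SVP to ωB97X-D/def2-SVP//B3LYP-D3(BJ)/def2-SVP, in electronic energy in the gas phase, raises the barrier, counted from the separated molecules, by 2.8 kcal/mol.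

Solvent comes last, in four cases. In the first, going from the gas phase to a conductor-like polarizable continuum model of acetonitrile at B3LYP-D3(BJ)/def2-SVP, in electronic energy, raises the barrier, counted from the separated molecules, by 2.1 kcal/mol. In the second, going from the gas phase to the SMD (solvation model based on density) continuum model of acetonitrile at B3LYP-D3(BJ)/def2-SVP, in electronic energy, moves the barrier, counted from the separated molecules, by 0.8 kcal/mol: the two values count as about the same. In the third, going from the gas phase to a conductor-like polarizable continuum model of toluene at B3LYP-D3(BJ)/def2-SVP, in electronic energy, raises the barrier, counted from the separated molecules, by 1.3 kcal/mol. In the fourth, going from the gas phase to the SMD (solvation model based on density) continuum model of toluene at B3LYP-D3(BJ)/def2-SVP, in electronic energy, moves the barrier, counted from the separated molecules, by 0.7 kcal/mol: the two values count as about the same.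

Where does the step lead? To the closed ring `CC(C)(C)N1CC=C(c2ncco2)O1`. The step shows a reaction energy that comes to -43.9 kcal/mol between the minima at the two ends of the path, in electronic energy at B3LYP-D3(BJ)/def2-SVP in the gas phase. The step has a reaction energy that comes to -47.0 kcal/mol between the minima at the two ends of the path, in electronic energy at ωB97M-V/def2-TZVP//B3LYP-D3(BJ)/def2-SVP in the gas phase.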